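Which bonds have to be made and which broken in `C/[N+:9]([CH2-:5])=[CH:8]/c1ccc([N+](=O)[O-])cc1.FC(F)(F)[C:2]#[CH:1]>>C[N:9]1[CH2:5][C:2](C(F)(F)F)=[CH:1][C@H:8]1c1ccc([N+](=O)[O-])cc1`?

C8-C1 and C5-C2 are the two bonds to make, and both are new on the product side.

The step drawn here, read from left to right, is a 1,3-dipolar cycloaddition of an azomethine ylide to an alkyne.

Let us take the left side one molecule at a time. The ylide `[CH2-:5]/[N+:9](C)=[CH:8]\c1ccc([N+](=O)[O-])cc1` has a central nitrogen, N9, which carries a formal positive charge and a methyl group. N9 is double-bonded to C8, a carbon with one hydrogen and a para-nitrophenyl group. N9 is also single-bonded to C5, a methylene end with a formal negative charge. The alkyne `[CH:1]#[C:2]C(F)(F)F` has C1 carrying a hydrogen and C2 carrying the trifluoromethyl group, and C1-C2 is drawn as a triple bond.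

As for bonds to break, the drawing has none: every pair of atoms bonded on the left is still bonded on the right. What differs for those pairs is the drawn multiplicity. C1-C2 is drawn double in the product, and N9 and C8 are joined there by a single bond.

Now the right side. The product `C[N:9]1[CH2:5][C:2](C(F)(F)F)=[CH:1][C@H:8]1c1ccc([N+](=O)[O-])cc1` is a five-membered ring with one nitrogen and one carbon-carbon double bond. The new bonds join C8 to C1, the alkyne carbon with the hydrogen, and C5 to C2, the alkyne carbon with the trifluoromethyl group. N9 is now a neutral amine nitrogen with three single bonds, and C5 is a neutral methylene between N9 and C2. C8 carries hydrogen, the para-nitrophenyl group, N9 and C1, and it is drawn as a stereocentre with one defined configuration.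

All energies are electronic energies in the gas phase; the geometries come from B3LYP-D3(BJ)/def2-SVP and stay the same at both levels; a reaction energy is the difference between the separate, relaxed molecules of the two sides.

The reaction energy of this step is -78.4 kcal/mol at B3LYP/def2-SVP, -85.4 kcal/mol at B3LYP-D3(BJ)/def2-SVP, a shift of -7.0 kcal/mol.

Within the class, over 482 counted steps, the shift has its median at -7.4 kcal/mol; -9.2 kcal/mol to -6.0 kcal/mol holds eight of ten; among those counted, this step lies inside that span.

Given a further step of the class, its reaction energy at B3LYP/def2-SVP less 7.4 kcal/mol stands for the one at B3LYP-D3(BJ)/def2-SVP, with a margin of 1.8 kcal/mol, that span's farthest reach from its median; what the margin covers is the shift's spread among the counted steps, not the error of either level.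

This step by the rule: -78.4 kcal/mol less 7.4 kcal/mol comes to -85.8 kcal/mol, against -85.4 kcal/mol at B3LYP-D3(BJ)/def2-SVP, 0.4 kcal/mol away, inside the margin.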